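`CC1(C)C[C@@:9]2(C)[N:7]=[N:4][C@@H:8]1[N:2]=[N:5]2>>CC1(C)C[C:9](C)=[N:7][N:4]=[CH:8]1.[N:2]#[N:5]`

`C[C@@]1(S(C)(=O)=O)C[C@:9]2(C)[N:7]=[N:4][C@H:8]1[N:2]=[N:5]2>>C[C@@]1(S(C)(=O)=O)C[C:9](C)=[N:7][N:4]=[CH:8]1.[N:2]#[N:5]`

The pair shown is made of two reactions of a single class: each time, from left to right as drawn, a retro-Diels-Alder loss of dinitrogen from the bridged adduct of an azine and an alkene or allene.

The single change between the two structures lies on one ring carbon: the methyl member carries two methyl groups there, and in the methylsulfonyl member a methylsulfonyl group, bound through its sulfur, stands in place of one of them. The left-hand side of each reaction is one bridged molecule with C8 and C9 as bridgeheads. Three bridges link these two atoms: the nitrogen pairs N4-N7 and N2-N5, each drawn as a double bond, and a two-carbon bridge made of a methylene group on C9 and the substituted carbon on C8. The right-hand side of each reaction is a six-membered ring with two adjacent nitrogen atoms, beside a molecule of dinitrogen. In both reactions, C9-N5 and N2-C8 break. C9-N7 and C8-N4 rise to double bonds, N4-N7 drops to a single bond, and N5-N2 rises to the triple bond of dinitrogen. The methylsulfonyl group sits on the carbon bonded to C8, next to an atom whose bonds change, on the left-hand side and on the right-hand side alike; from C9 it stands further off, with the methylene group and its own carbon in between.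

Gas phase and electronic energy are common to the four reaction energies; the structures of reactants and products were optimised once, at B3LYP-D3(BJ)/def2-SVP, and both levels use them; two reaction energies within 1.0 kcal/mol of each other are too close to call; otherwise the more negative one is named as the lower; right-hand side less left-hand side, taken between the separate, relaxed molecules of the two sides: that is either member's reaction energy.

At B3LYP-D3(BJ)/def2-SVP the reaction energy of the methyl member is -32.5 kcal/mol and that of the methylsulfonyl member -35.2 kcal/mol: the methylsulfonyl member is lower in reaction energy by 2.7 kcal/mol.

The methyl member's reaction energy at ωB97M-V/def2-TZVP amounts to -36.0 kcal/mol, the methylsulfonyl member's to -38.1 kcal/mol: a difference of 2.1 kcal/mol, and the methylsulfonyl member lies lower.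

The difference, the methylsulfonyl member's reaction energy less the methyl member's, is itself a reaction energy: that of a formal exchange, the methylsulfonyl member's reaction run forwards and the methyl member's run backwards.

The step from B3LYP-D3(BJ)/def2-SVP to ωB97M-V/def2-TZVP changes the reaction energy of the methyl member by -3.5 kcal/mol and that of the methylsulfonyl member by -2.9 kcal/mol; the difference was -2.7 kcal/mol and becomes -2.1 kcal/mol: a change of 0.6 kcal/mol.

Within the class (416 counted pairs from 385 reactions), one reaction energy shifts by 3.1 kcal/mol and a pair's difference by 0.2 kcal/mol (median sizes); in eight pairs out of ten the difference changes by 0.5 kcal/mol at most; for the 191 pairs that can be ranked at B3LYP-D3(BJ)/def2-SVP, the ranking at ωB97M-V/def2-TZVP is the same in 168, reversed in none and too close to call in 23; the pairs counted for the class include this pair.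

Given a further pair from this class, the difference at B3LYP-D3(BJ)/def2-SVP serves as the estimate at ωB97M-V/def2-TZVP, to within 0.5 kcal/mol eight times out of ten; in 168 of the 191 ranked pairs the lower member stays the same; a difference changes by 0.2 kcal/mol in the median, a reaction energy on its own shifts by 3.1 kcal/mol: at least twice as much; the 0.5 kcal/mol reflects how the differences scatter, not how accurate either level is.

In this pair the difference changes by 0.6 kcal/mol, outside the rule's 0.5 kcal/mol; at B3LYP-D3(BJ)/def2-SVP as at ωB97M-V/def2-TZVP, the lower reaction energy belongs to the methylsulfonyl member.

How often such an estimate holds was counted on some computed cases of the class; for further cases it may hold less often.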